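What happens, bond by bond, when this four-membered ring opens?

Let us begin at the reactant end of the path, with every bond still as drawn. The molecule there is `O=[C:2]1[CH:6]=[C:8](C(F)(F)F)[C@H:7]1Br`. Go round the ring with the labels. C2 carries the carbonyl oxygen and is joined to C6 and to C7. C6 bears one hydrogen and is double-bonded to C8. C8 carries the trifluoromethyl group and is joined to C7. C7 carries the bromine and one hydrogen, and its bond to C2 completes the ring. The four ring atoms are C2, C6, C8 and C7.

Now read the other side of the reaction, `O=[C:2]=[CH:6]/[C:8](C(F)(F)F)=[CH:7]\Br`. The ring is gone, and an open chain runs from the oxygen through C2, C6 and C8 to C7. Compare the two drawings atom by atom. C2-C7 breaks, and it is the one bond that is lost. C2-C6 rises to a double bond, so C2 carries two double bonds, one to the oxygen and one to C6. C8-C7 rises to a double bond. C6-C8 drops to a single bond. The bromine stays on C7 and the trifluoromethyl group stays on C8.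

As drawn, from left to right, this step is an electrocyclic ring opening of a cyclobutenone to a vinylketene. The path has a single stage. The level is B3LYP-D3(BJ)/def2-SVP in the gas phase and the energies are given in electronic energy, unless something else is named; a barrier is counted from the minimum at the reactant end of the path. Bond orders are Wiberg bond orders in the IAO basis.

Take the ring bond C2-C7. In the calculation, at 24% of the stretch of the path in which the bonds change the electronic energy at B3LYP-D3(BJ)/def2-SVP in the gas phase is 21.3 kcal/mol above the minimum at the reactant end of the path, with C2-C7 at 1.87 Å (bond order 0.71).

Where does the transition state lie? The transition state lies at 55% of the stretch of the path in which the bonds change. Judged by how far the bond changes have come, the transition state is central.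

How high does it stand? The calculation gives a 30.9 kcal/mol barrier in electronic energy above the minimum at the reactant end of the path at B3LYP-D3(BJ)/def2-SVP in the gas phase, with a 33.8 kcal/mol barrier in electronic energy above the minimum at the reactant end of the path at ωB97M-V/def2-TZVP//B3LYP-D3(BJ)/def2-SVP in the gas phase beside it.

At what point of the stretch does the breaking bond reach half of its change? C2-C7 reaches half of its change at 48% of the stretch of the path in which the bonds change.

Look once more at C2-C7, the bond between the carbonyl carbon C2 and the bromine-bearing carbon C7. On the computed path, at 72% of the stretch of the path in which the bonds change the electronic energy at B3LYP-D3(BJ)/def2-SVP in the gas phase is 28.0 kcal/mol above the minimum at the reactant end of the path, with C2-C7 at 2.30 Å (bond order 0.23).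

In the calculation, at 72% of that stretch the path is not yet at its end: the energy there lies 36.4 kcal/mol above the minimum at the product end of the path. The computed step as a whole comes with a reaction energy of -8.4 kcal/mol in electronic energy between the minima at the two ends of the path at B3LYP-D3(BJ)/def2-SVP in the gas phase.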